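Question: for the step `CO[CH:3]=[CH2:5].[OH:1][CH2:8][CH3:4]>>[O:1]=[CH2:8].CO[CH:3]([CH3:5])[CH3:4]`, which bonds change, and where does its barrier stand between two kinds of calculation and among the steps of its class?

Answer: the bonds to be made are H1-C5 and C4-C3, and the bonds to be broken are O1-H1 and C8-C4. The steps of its class are taken from two public data sets and computed anew: those in which the same pattern of bonds between the same elements forms, breaks and changes in order.

The two reactants are methyl vinyl ether and ethanol. In the ether, C3 and C5 are joined by a double bond; C3 carries the methoxy group through its oxygen and one hydrogen, and C5 is a methylene end with two hydrogens. In ethanol, O1 carries H1 and is bonded to C8; C8 is a methylene carbon with two hydrogens, and it carries C4, a methyl group with three hydrogens. Neither reactant has a ring, and neither carries a formal charge.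

O1-H1 breaks and H1-C5 forms, which hands H1 from the oxygen of ethanol to the methylene end of the ether. In the same step C8-C4 breaks and C4-C3 forms, which takes the methyl group C4 from C8 to the carbon that bears the methoxy group. Two further bonds change order: C8-O1 rises to a double bond, and C3-C5 drops to a single bond. At the saddle point the reacting atoms form a ring of six atoms, running O1, C8, C4, C3, C5, H1 and back to O1. The products are formaldehyde, from O1 and C8, and isopropyl methyl ether, whose C3 bears two methyl groups, C4 and C5, beside its methoxy group and one hydrogen.

Gas phase, electronic energies, barriers from the separated molecules; the geometries come from B3LYP-D3(BJ)/def2-SVP. The barrier of this step: 82.8 kcal/mol at M06-2X/def2-TZVP; 81.4 kcal/mol at ωB97M-V/def2-TZVP; the move, -1.4 kcal/mol. In its class, 68 steps computed alike, the same change comes to -0.3 kcal/mol in the median and to between -1.1 kcal/mol and +1.4 kcal/mol in eight of ten: this step lies under the lower end of that span. The class's median move, -0.3 kcal/mol, is small: what counts on a next step of this class computed alike is the allowance: the barrier at M06-2X/def2-TZVP with the median added came within 1.7 kcal/mol of the barrier at ωB97M-V/def2-TZVP in eight of ten or more of these steps. For this step too the sum came within the allowance: 82.5 kcal/mol, 1.1 kcal/mol from its barrier at ωB97M-V/def2-TZVP; the allowance is the longer of the span's two sides, so a step beyond the span's nearer end can still lie within the allowance; without the median added the miss is 1.4 kcal/mol; this step is itself among the 68 steps counted.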